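The bonds to be made and broken are read from `O=[C:7]=[CH:4]Cl.CC(C)[CH:6]=[C:9]=O>>CC(C)[C@H:6]1[C:7](=O)[C@H:4](Cl)[C:9]1=O`. As drawn, from left to right, this step is a [2+2] cycloaddition of two ketenes to a cyclobutane-1,3-dione. On the left stand two ketenes, chloroketene `O=[C:7]=[CH:4]Cl` and isopropylketene `CC(C)[CH:6]=[C:9]=O`. In chloroketene, C7 is the central ketene carbon, double-bonded to an oxygen and to C4, and C4 bears a chlorine and a hydrogen. In isopropylketene, C9 is the central ketene carbon, double-bonded to an oxygen and to C6, and C6 bears an isopropyl group and a hydrogen. On the right stands a single molecule, `CC(C)[C@H:6]1[C:7](=O)[C@H:4](Cl)[C:9]1=O`, a four-membered carbon ring with two ketone groups. New on the product side are C4-C9 and C7-C6. Each of these joins the substituted end of one ketene to the central carbon of the other. C4-C7 drops to a single bond, and C6-C9 drops to a single bond. No bond is lost outright. The ring atoms C4 and C7 come from chloroketene, and C6 and C9 come from isopropylketene. C4 and C6 are each drawn with a defined configuration, and each stands between the ketone carbons C7 and C9. The geometries come from B3LYP-D3(BJ)/def2-SVP and stay the same at both levels; electronic energies in the gas phase are used throughout; each reaction energy is taken between the separate, relaxed molecules of the two sides. At B3LYP-D3(BJ)/def2-SVP this step's reaction energy is -33.2 kcal/mol; at B3LYP-D3(BJ)/def2-TZVP it is -26.1 kcal/mol: the reaction energy shifts by +7.1 kcal/mol. Over 52 counted steps of this class, the median shift is +6.9 kcal/mol and eight of ten fall between +6.0 kcal/mol and +8.0 kcal/mol; not among those counted, this step lies inside that span. On a further step of the class, the estimate of the reaction energy at B3LYP-D3(BJ)/def2-TZVP is the value at B3LYP-D3(BJ)/def2-SVP plus 6.9 kcal/mol; the margin is 1.1 kcal/mol, that span's farthest reach from its median; that margin is on the change of level alone. Applied to this step, the rule turns -33.2 kcal/mol into -26.3 kcal/mol (plus 6.9 kcal/mol), against -26.1 kcal/mol at B3LYP-D3(BJ)/def2-TZVP; the difference, 0.2 kcal/mol, is inside the margin. This step's reaction energy is better taken from ωB97M-V/def2-TZVP, which on the same geometries gives -32.1 kcal/mol.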